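Student: Which bonds change on the way from one side to the other in `C/[CH:6]=[C:2](\C)[O:9][B:7](C)C.FC[CH:4]=[O:5]>>C[C@H:6]([C:2](C)=[O:9])[C@H:4](CF)[O:5][B:7](C)C`?

Tutor: The bonds to make are C6-C4 and B7-O5, and the bond to break is O9-B7. The step drawn here, read from left to right, is an aldol addition of a boron enolate to an aldehyde over a ring of six in which boron passes from the enolate's oxygen to the aldehyde's. On the left stands the enolate, `C/[CH:6]=[C:2](\C)[O:9][B:7](C)C`: C6 carries a hydrogen and a methyl group and is double-bonded to C2, and C2 carries a second methyl group and O9. O9 is bonded to B7, which bears two methyl groups of its own. As drawn, the double bond has a fixed geometry, with the methyl groups of C6 and C2 on the same side. Beside it stands the aldehyde, `[O:5]=[CH:4]CF`: C4 carries a hydrogen and a fluoromethyl group and is double-bonded to O5. On the right stands one molecule, `C[B:7](C)[O:5][C@@H:4](CF)[C@H:6](C)[C:2](C)=[O:9]`, a ketone that is also a boron alkoxide. C6-C2 drops to a single bond and C2-O9 rises to a double bond, and C2 is now the ketone carbon. O5-C4 drops to a single bond, and O5 now carries B7 with its two methyl groups. C6 and C4, joined by the new bond, each bear four different groups, and the product is drawn with a defined configuration at both.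

A reaction energy is the difference between the separate, relaxed molecules of the two sides; all energies are electronic energies in the gas phase; one set of geometries, optimised at B3LYP-D3(BJ)/def2-SVP, serves both levels. From M06-2X/def2-TZVP to ωB97M-V/def2-TZVP this step's reaction energy goes from -32.2 kcal/mol to -32.9 kcal/mol: the reaction energy shifts by -0.7 kcal/mol. Among the 54 steps counted for this class, the median shift is -0.7 kcal/mol and eight of ten fall between -1.0 kcal/mol and -0.2 kcal/mol; this step, one of those counted, lies inside that span. With a further step of this class in hand, its reaction energy at M06-2X/def2-TZVP less 0.7 kcal/mol stands for the one at ωB97M-V/def2-TZVP, allowing 0.5 kcal/mol (how far the span above reaches from its median); it is the shift's spread that the margin measures: how near either level comes to the true value is another matter. Worked on this step, -32.2 kcal/mol less 0.7 kcal/mol makes -32.9 kcal/mol: the value at ωB97M-V/def2-TZVP, to the tenth.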